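Notes to self on this step: `N#CC[C:3](CC#N)=[S+:1][O-:6].N#C[C:4]#[C:9]C#N>>N#CC[C:3]1(CC#N)[S:1][O:6][C:9](C#N)=[C:4]1C#N`.

The forecaster pictured a three-atom dipole running from C3 through the positive S1 to the negative O6. As drawn, from left to right, this step is a 1,3-dipolar cycloaddition of a sulfine (a thiocarbonyl oxide) to an alkyne. Partner A is `N#CC[C:3](CC#N)=[S+:1][O-:6]`, which bears S1, C3 and O6, and partner B is `N#C[C:4]#[C:9]C#N`, which bears C4 and C9.

Reading the drawing: C3 carries two cyanomethyl groups, and C4 and C9 each carry a cyano group. C3-C4 and O6-C9 are the two bonds that form. They close a five-membered ring made of C3, S1, O6, C9 and C4. C3-S1 is a double bond in partner A and a single bond in the product. C4-C9 is a triple bond in partner B and a double bond in the product.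

With two cyano groups on it, partner B should be strongly electron-poor. The forecaster reasoned that the controlling interaction would be donation from a filled orbital of partner A into the empty orbital of partner B. It reasoned that the two cyanomethyl groups would make C3 a weaker donor and that this would hold the barrier up.

On the two new bonds, the forecaster reasoned that O6 would be a compact and charge-rich nucleophile. Both alkyne carbons should be activated, so O6-C9 should be the shorter forming bond at the transition state. The forecaster expected C3-C4 to stay the longer one at an electron-depleted C3.

On the position of the transition state, the forecaster reasoned that a highly reactive partner B and a strongly stabilised ring product would put it midway between the two ends.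

Now the calculation. Energies are given in free energy (low modes after Grimme, 1 atm) at ωB97M-V/def2-TZVP//B3LYP-D3(BJ)/def2-SVP in the gas phase, unless something else is named, and a barrier is counted from the complex of the two partners. By bond order is meant the Wiberg bond order in the IAO basis, by charge the IAO charge, at B3LYP-D3(BJ)/def2-SVP. The path runs in one stage, and the saddle point has a single imaginary frequency of 398i cm-1.

Frontier orbitals come next: the gap from the HOMO of partner A to the LUMO of partner B at B3LYP-D3(BJ)/def2-SVP, 4.3 eV, is smaller than the gap from the HOMO of partner B to the LUMO of partner A at B3LYP-D3(BJ)/def2-SVP, 6.1 eV. Charge flow between the partners at the saddle point is the companion question. Partner A has given up 0.14 e of charge at the transition state, and partner B has taken up 0.14 e of charge at the transition state. On the alkyne carbons, the path starts with a charge of -0.02 e on C4 at the reactant end of the path and a charge of 0.04 e on C9. The saddle point has a charge of -0.11 e on C4 at the transition state and a charge of 0.07 e on C9.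

What does reaching the saddle point cost? Distortion of each partner is the price, and interaction between them is the return. The 15.2 kcal/mol of electronic energy to distort partner A, the 13.7 kcal/mol of electronic energy to distort partner B and the electronic interaction energy of -17.5 kcal/mol between them add up to the barrier of 11.4 kcal/mol in electronic energy above the separated molecules at B3LYP-D3(BJ)/def2-SVP in the gas phase. Written as a comparison of the partners, the electronic distortion energy of partner B at B3LYP-D3(BJ)/def2-SVP in the gas phase, 13.7 kcal/mol, is smaller than that of partner A, 15.2 kcal/mol.

Now the height that matters for these notes. The calculation gives a 25.7 kcal/mol barrier in free energy (low modes after Grimme, 1 atm) above the complex of the two partners at ωB97M-V/def2-TZVP//B3LYP-D3(BJ)/def2-SVP in the gas phase. The blind forecast of 23.0 kcal/mol for the barrier in free energy (low modes after Grimme, 1 atm) above the complex of the two partners at ωB97M-V/def2-TZVP//B3LYP-D3(BJ)/def2-SVP in the gas phase lies 2.7 kcal/mol under the calculated value. Across the whole step, the path has a -43.7 kcal/mol reaction energy in free energy (low modes after Grimme, 1 atm) between the minima at the two ends of the path at ωB97M-V/def2-TZVP//B3LYP-D3(BJ)/def2-SVP in the gas phase.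

Geometry of the saddle point, one forming bond at a time. The optimised structure has C3-C4 at 2.38 Å at the transition state. For this carbon-carbon distance, the forecast of 2.30 Å for C3-C4 is 0.08 Å shorter than the calculated value and counts as a hit. The carbon-oxygen distance comes out with O6-C9 at 1.94 Å. The forecast of 2.05 Å for O6-C9 is 0.11 Å longer than the calculated value and counts as a hit. For comparison, the ring at the end of the path has C3-C4 at 1.52 Å at the product end of the path and O6-C9 at 1.34 Å.

Bond orders tell how far the changes have gone. The forming pair stands with C3-C4 with a bond order of 0.26 at the transition state and O6-C9 with a bond order of 0.39. The other three changing bonds appear as C3-S1 with a bond order of 1.36, C4-C9 with a bond order of 2.15 and S1-O6 with a bond order of 1.13. As a share of the whole change, C3-C4 stands at 27% of its change in bond order, and O6-C9 stands at 34% of its change in bond order. On average the two forming bonds stand at 31% of their change in bond order, with a synchronicity of 0.88 at the transition state.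

As to where the saddle point stands along the path, the blind forecast that the transition state would be central does not hold: this is an early transition state.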